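`COCc1ccc([C:9]#[N+:7][S-:4])cc1.Cl[C:3]#[CH:5]>>COCc1ccc(-[c:9]2[n:7][s:4][cH:5][c:3]2Cl)cc1`

`COCc1ccc([C:9]#[N+:7][S-:4])cc1.Br[C:3]#[CH:5]>>COCc1ccc(-[c:9]2[n:7][s:4][cH:5][c:3]2Br)cc1`

Read from left to right, both reactions drawn here are of one class: each is a 1,3-dipolar cycloaddition of a nitrile sulfide to an alkyne.

The single change between the two structures is the group on C3 of the alkyne: chlorine in the chloro member, bromine in the bromo member. The nitrile sulfide is the same molecule in both. In it, C9 is triply bonded to N7, N7 has a formal positive charge, and S4, singly bonded to N7, has a formal negative charge. C9 carries a benzene ring, and that ring carries a methoxymethyl group para to C9. The alkyne partner is terminal, with a triple bond between C3 and C5 and a hydrogen on C5: chloroethyne in the chloro member, bromoethyne in the bromo member.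

In both reactions two bonds form, C9-C3 and S4-C5, and the drawing shows no bond breaking outright. C9-N7 and C3-C5, triple in the reactants, remain as ring bonds between the same atoms. The halogen stands directly on C3, an atom that gains a bond. The methoxymethyl group is further off, on the benzene ring attached to C9.

Each product contains a five-membered isothiazole ring. Going round it, the atoms are C9, N7, S4, C5 and C3. C9 keeps the benzene ring, C3 keeps the halogen and C5 keeps its hydrogen.

Which barrier is the lower is said only for gaps over 1.0 kcal/mol; the zero of both barriers is the separated molecules; the energies at both levels rest on the geometries optimised at B3LYP-D3(BJ)/def2-SVP; the barriers are given in electronic energy, in the gas phase.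

At M06-2X/def2-TZVP the barrier is 14.5 kcal/mol for the chloro member and 13.4 kcal/mol for the bromo member; the bromo member's is the lower by 1.1 kcal/mol.

At ωB97M-V/def2-TZVP the calculation gives 12.3 kcal/mol for the chloro member and 11.0 kcal/mol for the bromo member: the bromo member has the lower barrier, by 1.3 kcal/mol.

Going from M06-2X/def2-TZVP to ωB97M-V/def2-TZVP, the barrier of the chloro member moves by -2.2 kcal/mol, that of the bromo member by -2.4 kcal/mol; taken as the bromo member's barrier less the chloro member's, the gap is -1.1 kcal/mol at M06-2X/def2-TZVP and -1.3 kcal/mol at ωB97M-V/def2-TZVP, a move of 0.2 kcal/mol.

For the 363 pairs counted in this class, which 281 reactions make up, barriers move by 1.9 kcal/mol in the median, gaps by 0.1 kcal/mol, each taken without its sign; in eight of ten pairs the gap moves by 0.4 kcal/mol at most; among the 131 pairs with a called gap at M06-2X/def2-TZVP the order is the same at ωB97M-V/def2-TZVP for 108, the other way round for none and too close to call for 23; this pair is one of those counted.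

For a further pair of this class, the gap at ωB97M-V/def2-TZVP is usually found within 0.4 kcal/mol of the gap at M06-2X/def2-TZVP; a barrier by itself moves by 1.9 kcal/mol in the median, at least twice as far as a gap (0.1 kcal/mol); how true either level is lies outside these numbers.

With 0.2 kcal/mol, the move of this pair's gap lies within the allowance of 0.4 kcal/mol; and the order stands: the lower barrier is the bromo member's at M06-2X/def2-TZVP and at ωB97M-V/def2-TZVP.

How often such an estimate holds was counted on some computed cases of the class; for further cases it may hold less often.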